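A: On seeing `CCN(O)/C(O)=N/C` beside `CCN(C)/C(O)=N\O`, the forecaster thought of an ethyl group handed from one nitrogen of a three-atom unit to the other.

B: Let us fix the drawing before the reasoning. What do the structures themselves say?

A: With labels the step is `C/[N:7]=[C:4](\O)[N:2](O)[CH2:1]C>>C[N:7](/[C:4](O)=[N:2]\O)[CH2:1]C`. C1 is the methylene carbon of the ethyl group. In the reactant it is bonded to N2, which bears a hydroxyl group. In the product it is bonded to N7, which bears a methyl group. C1-N2 breaks and C1-N7 forms. N2-C4 rises to a double bond, and C4-N7 drops to a single bond. The reacting atoms C1, N2, C4 and N7 form a ring of four atoms at the transition state.

B: And how did the forecaster get from there to a geometry?

A: The forecaster pictured the migrating carbon bridging both nitrogens at once. It reasoned that the two nitrogens should be electronically alike. It expected the migrating group to belong to both nitrogens, so the transition state should be roughly symmetrical and therefore central. The breaking bond was expected to be stretched, and the forming bond was expected to be a little longer than the breaking one.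

B: And the height of the barrier?

A: The forecaster reasoned that a saturated carbon would lack good orbital overlap with both nitrogens at once. The barrier should then exceed what a four-centre shift of a hydrogen would cost.

B: Then the geometry at the saddle point comes next.

A: The calculation gives lengths of 2.26 Å for C1-N7 and 2.23 Å for C1-N2 at the transition state.

B: Lengths alone do not tell how much bonding is left. What are the bond orders?

A: A word on definitions: charges are IAO charges and bond orders are Wiberg bond orders in the IAO basis, at B3LYP-D3(BJ)/def2-SVP on the data set's geometries. The migrating carbon shows C1-N7 with a bond order of 0.37 at the transition state and C1-N2 with a bond order of 0.36. In the three-atom unit the calculation gives N2-C4 with a bond order of 1.35 and C4-N7 with a bond order of 1.45.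

B: How far has each of the two bonds to C1 changed?

A: On the shares of change: C1-N7 has made 38% of its change in bond order, and C1-N2 has made 63% of its change in bond order. For the pair, on average the two forming and breaking bonds stand at 51% of their change in bond order.

B: Now the energies. Under which convention are they given?

A: For all that follows, the level is B3LYP-D3/TZVP in the gas phase and the energies are given in electronic energy, unless something else is named; a barrier is counted from the reactant as the data set optimised it on its own. Bond orders and charges are ours, at B3LYP-D3(BJ)/def2-SVP on the geometries of the RGD1 data set; the energies are that set's own, at B3LYP-D3/TZVP; the set assigned the saddle point to this reaction with a trained classifier, and it reports no path followed from it at a DFT level. The calculation gives a barrier in electronic energy at B3LYP-D3/TZVP in the gas phase (above the reactant as the data set optimised it on its own) that comes to 63.9 kcal/mol.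

B: And the two sides against each other?

A: The calculation gives a reaction energy in electronic energy at B3LYP-D3/TZVP in the gas phase (between the molecules of the two sides, each as the data set optimised it on its own) that comes to 1.4 kcal/mol. For the way back it gives a reverse barrier in electronic energy at B3LYP-D3/TZVP in the gas phase (above the product as the data set optimised it on its own) that comes to 62.5 kcal/mol.

B: Then take the items one by one. The forming bond?

A: On C1-N7: the blind forecast of 2.15 Å for C1-N7 at the transition state came out 0.11 Å too short, which counts as a hit.

B: The breaking bond?

A: On C1-N2: the forecast of 2.05 Å for C1-N2 came out 0.18 Å too short.

B: The position of the transition state?

A: On that item: the blind forecast that the transition state would be central holds: the transition state is central.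

B: And the barrier?

A: On the barrier: the blind forecast of 45.0 kcal/mol for the barrier in electronic energy at B3LYP-D3/TZVP in the gas phase (above the reactant as the data set optimised it on its own) came out 18.9 kcal/mol too low.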